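The forecaster reasoned that the step would be a single rearrangement of one molecule, in which a methyl group changes hands between two oxygen atoms bound to the same carbon. It reasoned that opening the four-membered ring should help the reaction and that the new carbonyl group should help it as well. The forecaster argued that the handing over of the methyl group would be costly in itself, since the carbon should be partly bonded to both oxygen atoms with poor orbital alignment. The forecaster concluded that the barrier should be set by this cost, eased by the ring opening. For the geometry, the forecaster pictured the methyl carbon roughly equally placed between the two oxygen atoms, so that the bond to the oxygen it leaves should be clearly stretched. The forecaster thought that the ring bond between oxygen and the acetal carbon would be somewhat less advanced than the methyl transfer, and it reasoned that this bond should nevertheless be clearly stretched without being severed. The forecaster judged that the pull toward the product and the intrinsic cost of the transfer would balance, so that the transition state should be central.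

The structures themselves can be read as follows. The reactant `C[C@@H]1C[O:7][C@@H:3]1[O:9][CH3:4]` is a four-membered ring that holds O7 and C3, and C3 also carries the methoxy group made of O9 and C4. The product `C[C@H](C[O:7][CH3:4])[CH:3]=[O:9]` is an open chain with an aldehyde group at C3 and a methyl ether at O7. Between the two pictures O7-C3 breaks, C4-O9 breaks and C4-O7 forms, while C3-O9 rises to a double bond. The four reacting atoms C3, O9, C4 and O7 make up a ring of four atoms at the transition state.

The geometry comes next. The calculation gives O7-C3 at 1.43 Å in the reactant as the data set optimised it and C4-O9 at 1.41 Å. The saddle point shows 1.52 Å for O7-C3 and 2.07 Å for C4-O9 and 1.97 Å for C4-O7 at the transition state. On the two bonds to the methyl carbon: C4-O7 at the transition state, 1.97 Å, is shorter than C4-O9, 2.07 Å. The new ether bond appears with C4-O7 at 1.40 Å in the product as the data set optimised it.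

How far each bond has changed is a matter of bond orders, and charges are IAO charges and bond orders are Wiberg bond orders in the IAO basis, at B3LYP-D3(BJ)/def2-SVP on the data set's geometries. The calculation gives a bond order of 0.76 for O7-C3 at the transition state and a bond order of 0.42 for C4-O9. The other two bonds of the reacting ring show a bond order of 0.43 for C4-O7 and a bond order of 1.24 for C3-O9. In shares of the whole change, O7-C3 has made 19% of its change in bond order, and C4-O9 has made 56% of its change in bond order. For the forming bond, C4-O7 has made 44% of its change in bond order. On the two breaking bonds: C4-O9 is further along than O7-C3 at the transition state. Over all of them, on average the three forming and breaking bonds stand at 40% of their change in bond order at the transition state.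

The charges on the two oxygen atoms describe the same saddle point. The calculation gives O9 with a charge of -0.38 e in the reactant as the data set optimised it and O7 with a charge of -0.44 e. The saddle point has O9 with a charge of -0.56 e at the transition state and O7 with a charge of -0.34 e. The methyl carbon appears as C4 with a charge of -0.18 e.

The question of height remains, and what follows is electronic energy at ωB97X-D3/def2-TZVP in the gas phase wherever nothing else is named, with each barrier counted from the reactant as the data set optimised it. The energies at ωB97X-D3/def2-TZVP are those of the data set of Grambow, Pattanaik and Green; the set checked that the motion of the imaginary mode fits the bonds that change and reports no path followed down from the saddle point; bond orders, charges and any energy named at B3LYP-D3(BJ)/def2-SVP are ours, on the data set's geometries. The data set lists this step in the opposite direction: the side told here as the reactant is the one that it lists as the product, and the barrier told here is counted from the data set's own energies of the saddle point and of that side. The calculation gives a barrier of 75.9 kcal/mol in electronic energy at ωB97X-D3/def2-TZVP in the gas phase (above the reactant as the data set optimised it). Between the two sides it gives a -10.1 kcal/mol reaction energy in electronic energy at ωB97X-D3/def2-TZVP in the gas phase (between the two sides as the data set optimised them). The way back has a reverse barrier in electronic energy at ωB97X-D3/def2-TZVP in the gas phase (above the product as the data set optimised it) that comes to 86.0 kcal/mol.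

The verdicts can now be taken item by item. On the height: the blind forecast of 55.0 kcal/mol for the barrier in electronic energy at ωB97X-D3/def2-TZVP in the gas phase (above the reactant as the data set optimised it) was 20.9 kcal/mol too low. On the ring bond: the blind forecast of 1.95 Å for O7-C3 at the transition state was 0.43 Å too long. On the bond that the methyl group gives up: the forecast of 2.05 Å for C4-O9 was 0.02 Å too short, which counts as a hit. On the position of the saddle point: the blind forecast that the transition state would be central does not hold: the transition state is early.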